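`[CH2:7]=[S+:1][O-:2].C/[CH:3]=[CH:5]\c1c(F)c(F)c(F)c(F)c1F`

Reading the two alkenes as drawn, I see a cis double bond C5-C3 with a methyl group on C3 and an aryl ring on C5. The other partner, `[CH2:7]=[S+:1][O-:2]`, is the same in both reactions. It brings a methylene end, C7, and an oxygen, O2, joined through sulfur S1. C7-C5 and O2-C3 form, and a five-membered ring closes through S1. The ring on C5 is the one thing that varies, and C5 is an atom that takes a new bond. The pentafluorophenyl member carries five fluorines on that ring, two of them ortho. The 3,5-difluorophenyl member carries two, both meta.

The forecaster reasoned that the main orbital interaction would run from a filled orbital of the sulfur partner into the empty orbital of the alkene. It expected that anything lowering that empty orbital would lower the barrier. The forecaster argued that five fluorines should lower it well beyond what two meta fluorines could do. It expected the ortho fluorines to twist the ring and give back part of that gain. The forecaster concluded that the pentafluorophenyl member would have the lower barrier. It guessed a figure for the gap as well.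

For the energies that come now, barriers are counted from the separated molecules; unless something else is named they are given in electronic energy, in the gas phase, at ωB97M-V/def2-TZVP//B3LYP-D3(BJ)/def2-SVP. Direction comes first. The blind forecast that the pentafluorophenyl member would have the lower barrier does not hold: the barrier in electronic energy above the separated molecules at ωB97M-V/def2-TZVP//B3LYP-D3(BJ)/def2-SVP in the gas phase for the 3,5-difluorophenyl member, 19.9 kcal/mol, is lower than that for the pentafluorophenyl member, 21.4 kcal/mol. Then the size of the gap. The barrier in electronic energy above the separated molecules at ωB97M-V/def2-TZVP//B3LYP-D3(BJ)/def2-SVP in the gas phase of the 3,5-difluorophenyl member lies 1.5 kcal/mol below that of the pentafluorophenyl member. The blind forecast of 1.5 kcal/mol for the gap by which the pentafluorophenyl member would lie below the other, both barriers taken in electronic energy above the separated molecules at ωB97M-V/def2-TZVP//B3LYP-D3(BJ)/def2-SVP in the gas phase, came out 3.0 kcal/mol too large.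

Now to the transition states, where the reacting atoms form a ring of five atoms, exo in each member. The aryl ring stands on C5, and the new bond at that carbon is C7-C5. O2-C3 closes at the methyl end. To judge these two bonds, note that the bond orders are of Wiberg's kind, in the IAO basis, at B3LYP-D3(BJ)/def2-SVP. The two members are about the same in the C7-C5 distance, the O2-C3 distance, the share of its change in bond order that C7-C5 has made and the share of its change in bond order that O2-C3 has made, all at the transition state. Within each member the two new bonds can be set against each other: C7-C5 and O2-C3 are about equally far along at the transition state of the pentafluorophenyl member, and C7-C5 and O2-C3 are about equally far along at the transition state of the 3,5-difluorophenyl member. As for where on the path the saddle point stands, the transition state is early in both members.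

The step ends in the closed ring, `C[C@H]1OSC[C@H]1c1c(F)c(F)c(F)c(F)c1F` for one member and `C[C@@H]1OSC[C@@H]1c1cc(F)cc(F)c1` for the other. At that end of the path, the reaction energy in electronic energy between the separate, relaxed molecules of the two sides at ωB97M-V/def2-TZVP//B3LYP-D3(BJ)/def2-SVP in the gas phase for the pentafluorophenyl member, -35.7 kcal/mol, is higher than that for the 3,5-difluorophenyl member, -38.2 kcal/mol.

The barriers can be read once again with the method that supplied the geometries. The barrier in electronic energy above the separated molecules at B3LYP-D3(BJ)/def2-SVP in the gas phase for the pentafluorophenyl member, 9.2 kcal/mol, and that for the 3,5-difluorophenyl member, 8.9 kcal/mol, are about the same.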